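The question is which bonds change in `C[c:8]1[n:2][n:9](-c2cccc(C(=O)C(F)(F)F)c2)[c:5](=O)[o:1]1>>C[C:8]#[N+:2][N-:9]c1cccc(C(=O)C(F)(F)F)c1.O=[C:5]=[O:1]`, and what barrier belongs to this step in the calculation.

A methyl group sits on C8, and N9 carries a benzene ring with a trifluoroacetyl group at its meta position, while C5 carries an exocyclic carbonyl oxygen. The step drawn here, read from left to right, is a loss of carbon dioxide from a 1,3,4-oxadiazol-2(3H)-one to a nitrile imine.

The reactant `C[c:8]1[n:2][n:9](-c2cccc(C(=O)C(F)(F)F)c2)[c:5](=O)[o:1]1` holds a ring of five atoms, closed in the order C8, N2, N9, C5, O1. Within that ring, O1 links C5 to C8, and N2 links C8 to N9 through a nitrogen-nitrogen bond. C5 is a carbonyl carbon with O1 on one side and N9 on the other.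

Two ring bonds break: C8-O1 and N9-C5. These two bonds share no atom, so the ring opens into two separate fragments. One fragment is the chain of C8, N2 and N9, which keeps the methyl group at one end and the substituted benzene ring at the other. The second fragment holds C5, O1 and the exocyclic oxygen.

The first product is `C[C:8]#[N+:2][N-:9]c1cccc(C(=O)C(F)(F)F)c1`, an open chain. In it, C8 and N2 are joined by a triple bond, N2 has a formal positive charge, and N9 has a formal negative charge. The second product is `O=[C:5]=[O:1]`: here C5-O1 rises to a double bond, and C5 bears two double-bonded oxygens. The trifluoroacetyl group and the benzene ring stand in the same form on both sides.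

On geometries from B3LYP-D3(BJ)/def2-SVP throughout: electronic energies in the gas phase, with barriers from the reactant at its lowest located minimum. From B3LYP/def2-SVP to B3LYP-D3(BJ)/def2-SVP this step's barrier goes from 53.3 kcal/mol to 53.4 kcal/mol: by +0.1 kcal/mol. Of its class 54 steps are computed alike: for them that move has a median of +0.1 kcal/mol, and eight of ten lie between -0.1 kcal/mol and +0.2 kcal/mol: this step lies inside that span. A small median move, +0.1 kcal/mol: what counts on a next step of this class computed alike is the allowance, 0.2 kcal/mol around the barrier at B3LYP/def2-SVP with the median added: it held in eight of ten or more of these steps. For this step the sum is 53.4 kcal/mol and the barrier at B3LYP-D3(BJ)/def2-SVP 53.4 kcal/mol: 0.0 kcal/mol apart, within the allowance; taken as it is, the barrier at B3LYP/def2-SVP misses that at B3LYP-D3(BJ)/def2-SVP by 0.1 kcal/mol; this step is itself among the 54 steps counted.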